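The reaction `C[C:10](=[O:6])[C:3](C1OCCO1)=[C:7]=[O:5].C[CH:2]=[O:1]>>C[C:10]1=[C:3](C2OCCO2)[C:7](=[O:5])[O:1][C@@H:2](C)[O:6]1` has to make two new bonds, O6-C2 and C7-O1. O6 is the oxygen doubly bonded to C10, C2 and O1 are the carbon and the oxygen of the carbonyl group of `C[CH:2]=[O:1]`, and C7 is the carbon drawn with double bonds to both C3 and O5. As the two new bonds close, the bonds between them shift in the drawing: O6-C10, C3-C7 and C2-O1 each drop to a single bond, and C10-C3 rises to a double bond. The product `CC1=C(C2OCCO2)C(=O)O[C@@H](C)O1` carries a six-membered ring.

One group is changed between the two reactions. It stands on C3, and the 1,3-dioxolan-2-yl member `C[C:10](=[O:6])[C:3](=[C:7]=[O:5])C1OCCO1` and the 2-furyl member `C[C:10](=[O:6])[C:3](=[C:7]=[O:5])c1ccco1` differ in that group alone. C3 forms neither new bond, but it lies next to C7, which takes up O1, and next to C10, which carries O6. Three questions are open. What does the exchange do to the barrier? What do the two transition states look like? Where does the step end?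

Energies are given in electronic energy at ωB97M-V/def2-TZVP//B3LYP-D3(BJ)/def2-SVP in the gas phase, unless something else is named, and a barrier is counted from the separated molecules. In the calculation, from the 1,3-dioxolan-2-yl member to the 2-furyl member the barrier in electronic energy above the separated molecules at ωB97M-V/def2-TZVP//B3LYP-D3(BJ)/def2-SVP in the gas phase goes down by 2.4 kcal/mol, from 6.8 kcal/mol to 4.4 kcal/mol.

The transition states come next, and bond orders are Wiberg bond orders in the IAO basis and charges are IAO charges, at B3LYP-D3(BJ)/def2-SVP. The bond to look at is C7-O1, whose carbon stands directly beside C3. Then comes O6-C2, whose oxygen sits on the other neighbour of C3. How far has each bond come, and what charge sits on the atoms that join? The transition state is early in both members. The two members are about the same in the share of its change in bond order that O6-C2 has made, the share of its change in bond order that C7-O1 has made, the charge on O6, the charge on C7, the charge on C2 and the charge on O1, all at the transition state.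

The step ends in `CC1=C(C2OCCO2)C(=O)O[C@@H](C)O1` and in `CC1=C(c2ccco2)C(=O)O[C@H](C)O1`, each with its new ring. By the computed energies, the reaction energy in electronic energy between the separate, relaxed molecules of the two sides at ωB97M-V/def2-TZVP//B3LYP-D3(BJ)/def2-SVP in the gas phase for the 2-furyl member, -34.8 kcal/mol, is lower than that for the 1,3-dioxolan-2-yl member, -33.3 kcal/mol. A second computed pair of barriers stands beside the first: the barrier in electronic energy above the separated molecules at B3LYP-D3(BJ)/def2-SVP in the gas phase for the 1,3-dioxolan-2-yl member, 1.3 kcal/mol, and that for the 2-furyl member, 0.8 kcal/mol, are about the same.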